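What does the barrier of this step come to in two kinds of calculation, where does it stand among steps of its class, and what should I allow for on a next step of that class?

Start with the groups on and next to the reacting atoms, as drawn: `C=[C:1]1[C:2](C)=[C:3](N)C[NH:4]1>>C=[C:1]=[C:2](C)[C@@:3]1(N)C[NH:4]1`. The steps of its class are taken from two public data sets and computed anew: those in which the same pattern of bonds between the same elements forms, breaks and changes in order.

The reactant is a five-membered ring of C1, C2, C3, N4 and one methylene carbon. C1 carries a methylene end through an exocyclic double bond and is bonded to N4, a ring nitrogen with one hydrogen. C2 carries a methyl group and C3 an amino group, and C3-C2 is the double bond of the ring. That places C1-C2, a single bond, between the two double bonds. The ring methylene carbon links C3 to N4 and keeps both of these bonds through the step. None of C1, C2 and C3 carries a hydrogen, and no hydrogen changes place.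

In the step N4 changes its carbon partner: N4-C1 breaks and N4-C3 forms. C3-C2 drops to a single bond, and C1-C2 rises to a double bond. At the saddle point N4, C1, C2 and C3 form a ring of four atoms.

The product is an isomer of the reactant with a new three-membered ring, an aziridine, made of C3, N4 and the ring methylene carbon. C3 now bears the amino group and is a stereocentre. C1 bears two double bonds, to C2 and to the methylene end: an allene, with the methyl group on C2.

Both barriers are electronic energies in the gas phase, counted from the minimum at the reactant end of the path, on geometries from B3LYP-D3(BJ)/def2-SVP. At B3LYP/def2-SVP this step's barrier is 85.9 kcal/mol, at B3LYP-D3(BJ)/def2-SVP 86.0 kcal/mol: a move by +0.1 kcal/mol. For that change the class's median is -0.4 kcal/mol over 181 steps computed alike; eight of ten lie between -1.1 kcal/mol and +0.1 kcal/mol; this step lies at the upper edge of that span. Between B3LYP/def2-SVP and B3LYP-D3(BJ)/def2-SVP the class's median move is small, -0.4 kcal/mol: on a next step of this class computed alike it is the allowance that counts: 0.7 kcal/mol around the barrier at B3LYP/def2-SVP with the median added, as in eight of ten or more of these steps. For this step the sum is 85.5 kcal/mol and the barrier at B3LYP-D3(BJ)/def2-SVP 86.0 kcal/mol: 0.5 kcal/mol apart, within the allowance; taken as it is, the barrier at B3LYP/def2-SVP misses that at B3LYP-D3(BJ)/def2-SVP by 0.1 kcal/mol; this step is itself among the 181 steps counted.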